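Look at what sits around the reacting atoms in `COC(=O)C[NH2+:8][BH3-:9].C[C:2](c1ncco1)=[O:5]>>COC(=O)C[NH:8][BH2:9].C[C@@H:2](c1ncco1)[OH:5]`. On the left, the amine borane `[BH3-:9][NH2+:8]CC(=O)OC` has N8 and B9 joined to each other, with a formal plus charge on N8 and a formal minus charge on B9. N8 holds two hydrogens, H8 among them, and a methylene group bearing a methyl ester. B9 holds three hydrogens, H9 among them, and has no other group besides N8. The partner, `C[C:2](=[O:5])c1ncco1`, is a methyl ketone. Its C2 bears a methyl group, a double bond to O5, and a five-membered ring with one oxygen and one nitrogen, attached through the ring carbon that stands between those two ring atoms. As drawn, from left to right, this step is a transfer of two hydrogens from an amine borane to a carbonyl group. B9-H9 breaks and H9-C2 forms, which carries H9 from boron to carbon. H8-N8 breaks and H8-O5 forms, which carries H8 from nitrogen to oxygen. C2-O5 drops to a single bond. The secondary alcohol `C[C@H:2]([OH:5])c1ncco1` has a hydroxyl group at O5, and C2, now bearing the former H9, is a stereocentre drawn as one of its two mirror forms. In `[BH2:9][NH:8]CC(=O)OC`, N8 bears one hydrogen, B9 bears two, and both atoms are formally neutral. On geometries from B3LYP-D3(BJ)/def2-SVP throughout: electronic energies in the gas phase, with barriers from the separated molecules. This step's barrier reads 2.5 kcal/mol at B3LYP-D3(BJ)/def2-SVP and 8.3 kcal/mol at ωB97M-V/def2-TZVP, a move by +5.8 kcal/mol. In its class the 63 steps computed alike have a median move of +5.5 kcal/mol; eight of ten are found in the span from +5.1 kcal/mol to +6.3 kcal/mol: this step lies inside that span. For a next step of this class computed alike, add the class's median to its barrier at B3LYP-D3(BJ)/def2-SVP and allow 0.8 kcal/mol either way for the barrier at ωB97M-V/def2-TZVP: eight of ten or more of the counted steps lay inside. The bare distance between this step's two barriers is 5.8 kcal/mol; with the median added the sum reads 8.0 kcal/mol and misses by 0.3 kcal/mol: within the allowance. None of the 63 steps counted is this step.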